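How large is the barrier of this step in two kinds of calculation, where does the step stand among its like, and what is to be allowed for on a next step? In `C[C:1]#[N+:3][S-:9].C[C:6](c1ncco1)=[O:4]>>C[C:1]1=[N:3][S:9][O:4][C@:6]1(C)c1ncco1`, C1 of `C[C:1]#[N+:3][S-:9]` bears a methyl group and is joined to N3, which carries the formal positive charge and is bonded to S9, the atom with the formal negative charge; C6 of `C[C:6](=[O:4])c1ncco1` bears a methyl group and an oxazole ring, attached through the ring carbon between the ring oxygen and the ring nitrogen, and is double-bonded to O4. The step drawn here, read from left to right, is a 1,3-dipolar cycloaddition of a nitrile sulfide to a carbonyl group. This way round is one of two ways in which these two partners could add; calculation alone does not settle which way such partners take in an experiment. Two bonds form: C1-C6 joins the two carbon atoms, and S9-O4 joins the sulfur atom to the carbonyl oxygen. C1-N3 is drawn triple on the left and double on the right, and C6-O4 drops to a single bond. The product `C[C:1]1=[N:3][S:9][O:4][C@:6]1(C)c1ncco1` has a new five-membered ring that contains both new bonds. N3 and S9 are now neutral, and C6, bonded to O4 and C1, is a stereocentre. On geometries from B3LYP-D3(BJ)/def2-SVP throughout: electronic energies in the gas phase, with barriers from the separated molecules. This step's barrier is 23.1 kcal/mol at B3LYP/def2-SVP and 14.7 kcal/mol at B3LYP-D3(BJ)/def2-SVP: it moves by -8.4 kcal/mol. In its class the 52 steps computed alike have a median move of -7.7 kcal/mol; eight of ten moves range from -9.1 kcal/mol to -6.0 kcal/mol: this step lies inside that span. Take what B3LYP/def2-SVP gives for the barrier of a next step computed alike, add the class's median, and the result estimates the B3LYP-D3(BJ)/def2-SVP barrier within an allowance of 1.7 kcal/mol: eight of ten or more of the counted steps lay inside. This step's own barriers, 23.1 kcal/mol at B3LYP/def2-SVP and 14.7 kcal/mol at B3LYP-D3(BJ)/def2-SVP, differ by 8.4 kcal/mol; once the median is added the distance is 0.7 kcal/mol (the sum: 15.4 kcal/mol): within the allowance. The 52 steps counted do not include this step.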